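On seeing the two structures, the forecaster thought of a nitrile imine meeting a bromoalkyne, and it reasoned that a pyrazole would form directly. A careful reader first asks who is who. Partner A is `C[N-:5][N+:4]#[C:3]C(F)(F)F`, which bears C3, N4 and N5, and partner B is `C[C:1]#[C:6]Br`, which bears C1 and C6. As drawn, N5 bears a methyl group, C3 bears the trifluoromethyl group, C1 bears a methyl group and C6 bears the bromine. Two new bonds must form, C3-C6 and N5-C1, and a ring of five atoms closes.

What has to be known before any estimate of the height? The forecaster reasoned that a reactive dipole would keep the climb in check. It thought the cost of bringing two molecules together would add to the barrier. It expected a somewhat greater height because the bromoalkyne should be less nucleophilic than a simple terminal alkyne and the methyl group on C1 should hinder the nitrogen end.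

And the shape of the saddle point? The forecaster reasoned that the trifluoromethyl group would make C3 the more electrophilic terminus. It expected C3-C6 to be the shorter partial bond. It reasoned that N5-C1 would be the longer one since that bond should form later and the methyl group on C1 should add hindrance. The forecaster expected an early transition state since both partial bonds should still be long and the alkyne only partly bent.

Is there a single saddle point to speak of? The calculation locates one with a single imaginary frequency of 333i cm-1, and the path runs in one stage.

How long are the forming bonds there? The optimised structure has C3-C6 at 2.35 Å at the transition state; the forecast of 2.20 Å for C3-C6 was 0.15 Å too short, which counts as a hit. At the nitrogen end it has N5-C1 at 2.50 Å; the forecast of 2.50 Å for N5-C1 was exactly right, which counts as a hit. For scale, the finished ring has C3-C6 at 1.42 Å at the product end of the path and N5-C1 at 1.37 Å.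

Lengths leave open how far the electrons have moved, and that needs a definition: by bond order is meant the Wiberg bond order in the IAO basis, by charge the IAO charge, at B3LYP-D3(BJ)/def2-SVP. The saddle point shows a C3-C6 bond order of 0.21 at the transition state and an N5-C1 bond order of 0.16. Among the bonds already present stand an N4-N5 bond order of 1.54, a C3-N4 bond order of 2.03 and a C6-C1 bond order of 2.56. On average the two forming bonds stand at 15% of their change in bond order. The blind forecast that the transition state would be early holds: the saddle point is early.

Which pair of frontier orbitals stands closest? In the calculation, the gap from the HOMO of partner B to the LUMO of partner A at B3LYP-D3(BJ)/def2-SVP, 5.5 eV, is smaller than the gap from the HOMO of partner A to the LUMO of partner B at B3LYP-D3(BJ)/def2-SVP, 7.3 eV. Has charge moved between the partners? Partner A has given up 0.04 e of charge at the transition state, and partner B has taken up 0.04 e of charge at the transition state.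

What, then, does the step cost? Barriers are counted from the separated molecules; unless something else is named they are given in free energy (low modes after Grimme, 1 M), in the gas phase, at ωB97M-V/def2-TZVP//B3LYP-D3(BJ)/def2-SVP. Reshaping partner A takes 9.1 kcal/mol of electronic energy to distort partner A into its transition-state shape at B3LYP-D3(BJ)/def2-SVP in the gas phase. Partner B needs 8.1 kcal/mol of electronic energy to distort partner B into its transition-state shape at B3LYP-D3(BJ)/def2-SVP in the gas phase. Between the two stands an electronic interaction energy of -10.7 kcal/mol between the two distorted partners at the transition state at B3LYP-D3(BJ)/def2-SVP in the gas phase. For the whole reaction the calculation has a reaction energy of -103.5 kcal/mol in free energy (low modes after Grimme, 1 M) between the separate, relaxed molecules of the two sides at ωB97M-V/def2-TZVP//B3LYP-D3(BJ)/def2-SVP in the gas phase. The saddle point itself comes with a barrier of 6.4 kcal/mol in electronic energy above the separated molecules at B3LYP-D3(BJ)/def2-SVP in the gas phase. The height in question is a barrier of 22.3 kcal/mol in free energy (low modes after Grimme, 1 M) above the separated molecules at ωB97M-V/def2-TZVP//B3LYP-D3(BJ)/def2-SVP in the gas phase. The blind forecast of 24.0 kcal/mol for the barrier in free energy (low modes after Grimme, 1 M) above the separated molecules at ωB97M-V/def2-TZVP//B3LYP-D3(BJ)/def2-SVP in the gas phase was 1.7 kcal/mol too high, which counts as a hit.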